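How high is the barrier of this step, and how do I start on it from the structures alone?

Start with the drawing, which holds the whole step: `C/[N:9]=[CH:5]/[CH-:2][N+:1]#[C:7]c1ccc(C(F)(F)F)cc1>>C[n:9]1[cH:5][cH:2][n:1][c:7]1-c1ccc(C(F)(F)F)cc1`.

As drawn, from left to right, this step is a ring closure of a C-imidoyl nitrile ylide to an imidazole.

Now look at what sits on the two atoms that become joined. N9 carries a methyl group and is double-bonded to C5. C7 carries a phenyl ring, which has a trifluoromethyl group in the para position, and C7 is triple-bonded to N1. These two atoms, N9 and C7, are the ends of an open chain of five atoms. Inside that chain, C5 bears one hydrogen and is singly bonded to C2. C2 bears one hydrogen and the formal negative charge, and it is singly bonded to N1. N1 bears the formal positive charge, so the two formal charges stand on neighbouring atoms.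

Next come the bonds, and for these it helps to write the product with localised bonds. One bond forms: C7-N9, the new bond that closes the ring. In the same step, C5-N9 drops to a single bond, C2-C5 rises to a double bond, and C7-N1 goes from a triple bond to a double bond.

What is new in the product is a neutral five-membered ring, with no formal charge on any atom. N9 now has three single bonds, to the methyl group, C5 and C7, and C7 bears the aryl ring between N1 and N9.

In this class one molecule passes through the saddle point; level, geometries and harmonic frequencies: B3LYP-D3(BJ)/def2-SVP; an ideal gas, 298.15 K, 1 atm; barriers count from the reactant at its lowest located minimum.

To reach a free energy of activation the electronic barrier is corrected for zero-point energy, for thermal enthalpy and, through minus the temperature times its change, for entropy.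

In electronic energy the barrier is 1.6 kcal/mol, in free energy 2.2 kcal/mol: this step's correction comes to +0.6 kcal/mol.

One molecule keeps its translation and nearly all its rotation: the entropy term alone comes to +1.3 kcal/mol.

Among 77 steps of this class the correction runs from +0.1 kcal/mol to +1.2 kcal/mol in four cases of five, with +0.6 kcal/mol as its median; the step told here lies inside that range.

Add 0.6 kcal/mol to a further step's electronic barrier to estimate its barrier in free energy; of the class's counted steps at least four in five lay within the margin, 0.6 kcal/mol.

Checked on this step itself: 2.2 kcal/mol from the rule, 2.2 kcal/mol from the calculation, a distance of 0.0 kcal/mol, inside the margin.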